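Which bonds have to be made and broken in `Br[C:1]#[CH:2].C[S:8][OH:7]>>C[S@:8](/[CH:2]=[CH:1]/Br)=[O:7]`? You need C1-H7 and C2-S8 made, and O7-H7 broken. The step drawn here, read from left to right, is a syn addition of a sulfenic acid to an alkyne over five centres, giving the vinyl sulfoxide. What are the two molecules? The alkyne `[CH:2]#[C:1]Br` carries bromine on C1 and its own hydrogen on C2. The sulfenic acid `C[S:8][OH:7]` has a methyl group on S8 and holds H7 on O7. And what do you find at those atoms in the product, `C[S@@:8](=[O:7])/[CH:2]=[CH:1]/Br`? C1 bears bromine and the former H7, C2 bears S8 and its hydrogen, and the carbon-carbon link between them is drawn double. Bromine lies trans to S8 across that link, and H7 lies cis to S8. S8 now carries the methyl group, C2 and a doubly bonded oxygen, and it is drawn as a stereocentre. A solvent model enters by single points alone, on the geometries optimised in the gas phase; the level is B3LYP-D3(BJ)/def2-SVP throughout, and the kind of energy is electronic; the zero of every barrier is the separated molecules. This step's barrier stands at 6.2 kcal/mol in the gas phase and at 7.5 kcal/mol in a conductor-like polarizable continuum model of toluene: the change of medium shifts the barrier by +1.3 kcal/mol. Looking at all 338 counted steps of this class, the shift of the barrier has +1.8 kcal/mol as its median and +1.4 kcal/mol to +2.1 kcal/mol as the span of eight in ten; this step belongs to those counted and lies below that span. For a further step that belongs to this class, its barrier in the gas phase plus 1.8 kcal/mol stands for the one in the conductor-like model of toluene, plus or minus 0.4 kcal/mol, the span's greatest distance from the median; the margin is on the shift alone, not on how true the continuum model is. This step's barrier by the rule is 6.2 kcal/mol plus 1.8 kcal/mol, which is 8.0 kcal/mol, while the conductor-like model of toluene gives 7.5 kcal/mol; the gap, 0.5 kcal/mol, lies outside the margin; without the 1.8 kcal/mol of the rule the gap is 1.3 kcal/mol.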